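How high is the barrier of the step `COC(=O)c1ccc(/[C:9](=[CH:3]/[CH:6]=[CH2:2])[CH:1]=[CH2:8])cc1>>COC(=O)c1ccc([C:9]2=[CH:1][CH2:8][CH2:2][CH:6]=[CH:3]2)cc1`, and what does each level of theory give for it? One bond has to be made, C2-C8, and the drawing shows no bond that is broken outright. The rest is a shift of the double bonds along the chain: C1-C8 drops to a single bond, C3-C9 drops to a single bond and C2-C6 drops to a single bond, while C9-C1 rises to a double bond and C6-C3 rises to a double bond. The chain runs from the methylene end C8 through C1, C9, C3 and C6 to the methylene end C2, so joining the two ends closes a six-membered ring. C9 carries the benzene ring with the methyl ester group in the para position, and this substituent stays on C9 in the product. As drawn, from left to right, this step is a 6 pi electrocyclic ring closure.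

The saddle point and the minima on both sides were optimised at B3LYP-D3(BJ)/def2-SVP in the gas phase; each other level here is a single point on those geometries. Three things are open. How high does the saddle point lie above the reactant at the geometry's own level? What is the energy of the product against the reactant there? What does each single point give for these two quantities, and by how much does its barrier differ from the reference?

Unless the sentence names something else, read every energy as electronic energy at B3LYP-D3(BJ)/def2-SVP in the gas phase and every barrier as measured from the reactant at its lowest located minimum. The calculation gives a barrier of 26.6 kcal/mol at B3LYP-D3(BJ)/def2-SVP in the gas phase, in electronic energy, above the reactant at its lowest located minimum. For the reaction as a whole, the computed figure is a reaction energy of -18.8 kcal/mol at B3LYP-D3(BJ)/def2-SVP in the gas phase, in electronic energy, between the reactant and the product, each at its lowest located minimum.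

Now the single points. The next one returns a barrier of 28.0 kcal/mol at B3LYP/6-31G(d)//B3LYP-D3(BJ)/def2-SVP in the gas phase, in electronic energy, above the reactant at its lowest located minimum. For the reaction as a whole, this single point has a reaction energy of -17.9 kcal/mol at B3LYP/6-31G(d)//B3LYP-D3(BJ)/def2-SVP in the gas phase, in electronic energy, between the reactant and the product, each at its lowest located minimum. With B3LYP-D3(BJ)/def2-SVP as the reference, B3LYP/6-31G(d)//B3LYP-D3(BJ)/def2-SVP gives a barrier, counted from the reactant at its lowest located minimum, that is 1.4 kcal/mol higher, in electronic energy in the gas phase.

One single point on these geometries remains, and it returns a barrier of 29.6 kcal/mol at ωB97X-D/def2-TZVP//B3LYP-D3(BJ)/def2-SVP in the gas phase, in electronic energy, above the reactant at its lowest located minimum. Its figure for the reaction stands as a reaction energy of -20.6 kcal/mol at ωB97X-D/def2-TZVP//B3LYP-D3(BJ)/def2-SVP in the gas phase, in electronic energy, between the reactant and the product, each at its lowest located minimum. With B3LYP-D3(BJ)/def2-SVP as the reference, ωB97X-D/def2-TZVP//B3LYP-D3(BJ)/def2-SVP gives a barrier, counted from the reactant at its lowest located minimum, that is 3.0 kcal/mol higher, in electronic energy in the gas phase.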